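A: Two bonds break in `O=[S:1]1(=O)[CH2:5][CH:4]=[C:7](C(F)F)[CH2:3]1>>O=[S:1]=O.FC(F)[C:7]([CH:4]=[CH2:5])=[CH2:3]`: C5-S1 and C3-S1. No new bond joins two atoms that were unbonded.

B: What becomes of C3 and C5 when sulfur has left them?

A: C5-C4 rises to a double bond, and C7-C3 rises to a double bond. C4-C7 drops to a single bond.

B: Read me the ring as drawn.

A: It has five members: S1, C5, C4, C7 and C3, with C3 bonded back to S1. S1 carries two oxygens, C5 and C3 are methylene carbons, C4 has one hydrogen, and C7 bears the difluoromethyl group.

B: The group stands on a carbon of the ring's double bond, and neither carbon bonded to S1 carries it?

A: Yes. C3 is bonded to the substituted carbon C7, and C5 is bonded to C4, which carries a hydrogen. The two carbon-sulfur bonds are different as drawn.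

B: What leaves, and what stays?

A: S1 leaves with its two oxygens as `O=S=O`. The four ring carbons stay linked in a chain, C3, C7, C4, C5, as the diene `[CH2:5]=[CH:4][C:7](=[CH2:3])C(F)F`, and the difluoromethyl group stays on C7.

B: Which bonds of the diene are double as drawn?

A: C5-C4 and C7-C3, joined through the single bond C4-C7.

B: Does anything change at the oxygens, the fluorines or the hydrogens?

A: As drawn, S1 keeps both double bonds to oxygen, and the bonds to fluorine and to hydrogen stay as they are. One molecule gives two, and S1 ends bonded to its two oxygens alone.

B: No structure was relaxed in a solvent: each number there rests on single points at the gas-phase geometries and is set against the gas phase; energies are electronic, at B3LYP-D3(BJ)/def2-SVP, the barrier counted from the minimum at the reactant end of the path; 0.5 kcal/mol or less counts as about the same.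

A: The calculation finds a barrier of 19.8 kcal/mol in the gas phase.

B: For acetonitrile, the conductor-like model raises the barrier by 1.9 kcal/mol; SMD raises it by 1.9 kcal/mol.

A: For toluene, the conductor-like model raises the barrier by 1.1 kcal/mol; SMD raises it by 1.1 kcal/mol.

B: In the conductor-like model the barrier comes out 0.8 kcal/mol higher in acetonitrile than in toluene.

A: The charges are IAO charges.

B: The labelled atoms are S1, C3, C4, C5 and C7 as drawn: C5-S1 and C3-S1 break, C5-C4 and C7-C3 rise to double bonds, and C4-C7 drops to a single bond.

A: The labelled atoms bear 0.65 e less charge, whatever its sign, at the transition state than at the reactant end of the path.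

B: In every 100 steps computed alike whose labelled atoms bear over 0.10 e less charge, signs aside, at the transition state, acetonitrile in the conductor-like model lowers the barrier in 31, raises it in 33 and leaves it about the same in 36: this step belongs to the 33 with the higher barrier; in SMD acetonitrile raises this step's barrier. B3LYP-D3(BJ)/def2-SVP puts this step's gas-phase barrier too low: on the same geometries ωB97M-V/def2-TZVP gives 34.0 kcal/mol.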